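The forecaster saw the drawn reaction, the bonds that change, the level and the medium. It saw no number of the calculation. The reaction on the page is `Clc1ccc([N:5]=[N+:7]=[N-:1])cc1.C[Se][CH:4]=[CH2:3]>>C[Se][C@H:4]1[N:1]=[N:7][N:5](c2ccc(Cl)cc2)[CH2:3]1`.

The step drawn here, read from left to right, is a 1,3-dipolar cycloaddition of an azide to an alkene.

Partner A is `[N-:1]=[N+:7]=[N:5]c1ccc(Cl)cc1`, which bears N1, N5 and N7, and partner B is `[CH2:3]=[CH:4][Se]C`, which bears C3 and C4. Two bonds form, N5-C3 and N1-C4, and the product carries a ring of five atoms. N5 bears the chlorophenyl ring, C4 bears the methylseleno group and C3 is a methylene end.

How long should the two forming bonds be at the transition state? The forecaster reasoned that the lone pair on selenium would make the filled orbital of the alkene the one to meet the empty orbital of the azide. It expected C3 to carry the larger lobe and mistook N5 for the most electrophilic nitrogen, though the electrophilic end of an azide is the terminal nitrogen, here N1. It reasoned that the pairing of C3 with N5 would be the more advanced. The forecaster expected N1-C4 to trail behind, because C4 would have to give up its conjugation with selenium and face what the forecaster wrongly took for the less electrophilic end of the azide. That would leave N5-C3 clearly the shorter of the two.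

How high should the barrier be? The forecaster reasoned that the azide must bend and that the alkene must lose its conjugation with selenium. It reasoned that selenium would narrow the orbital gap somewhat, but that the orientation drawn would fail to align the largest coefficients for the substituted carbon.

Where on the path should the transition state lie? The forecaster pictured bonds still long and an alkene only partly pyramidalized, and it concluded that the transition state would be central.

Now the lengths. The optimised structure has an N5-C3 distance of 2.12 Å at the transition state.

The forecast of 2.10 Å for N5-C3 is 0.02 Å shorter than the calculated value and counts as a hit.

The other forming bond comes to an N1-C4 distance of 2.16 Å.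

The forecast of 2.35 Å for N1-C4 is 0.19 Å longer than the calculated value.

The finished ring carries an N5-C3 distance of 1.46 Å at the product end of the path and an N1-C4 distance of 1.47 Å.

How far have the bonds come at the saddle point? The charges are IAO charges and the bond orders are of Wiberg's kind, in the IAO basis, at B3LYP-D3(BJ)/def2-SVP. The calculation assigns an N5-C3 bond order of 0.35 at the transition state and an N1-C4 bond order of 0.36. Inside the two partners it shows an N5-N7 bond order of 1.38, a C3-C4 bond order of 1.53 and an N1-N7 bond order of 2.09. The path has a single stage, and along the path N1-C4 and N5-C3 change together. N5-C3 and N1-C4 are about equally far along at the transition state, with a synchronicity of 1.00 at the transition state. The two forming bonds have made 35% of their change in bond order on average at the transition state. The blind forecast that the transition state would be central does not hold: this is an early transition state.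

What does the climb cost? The level is ωB97M-V/def2-TZVP//B3LYP-D3(BJ)/def2-SVP in the gas phase, the energies are given in free energy (low modes after Grimme, 1 atm) and a barrier is counted from the complex of the two partners, unless something else is named. The share of each partner comes next: the electronic distortion energy of partner B at B3LYP-D3(BJ)/def2-SVP in the gas phase, 8.1 kcal/mol, is smaller than that of partner A, 22.2 kcal/mol.

The step as a whole carries a reaction energy of -20.3 kcal/mol between the minima at the two ends of the path, in free energy (low modes after Grimme, 1 atm) at ωB97M-V/def2-TZVP//B3LYP-D3(BJ)/def2-SVP in the gas phase.

And the height from the complex? With the saddle point and the minima on both sides kept as optimised at B3LYP-D3(BJ)/def2-SVP, the barrier in free energy (low modes after Grimme, 1 atm) above the complex of the two partners in the gas phase comes to 23.2 kcal/mol at B3LYP-D3(BJ)/def2-SVP, 21.0 kcal/mol at B3LYP/6-31G(d), 21.0 kcal/mol at B3LYP-D3(BJ)/6-31G(d), 22.6 kcal/mol at PBE0-D3(BJ)/def2-SVP and 27.2 kcal/mol at ωB97M-V/def2-TZVP. The blind forecast of 24.0 kcal/mol for the barrier in free energy (low modes after Grimme, 1 atm) above the complex of the two partners at ωB97M-V/def2-TZVP//B3LYP-D3(BJ)/def2-SVP in the gas phase lies 3.2 kcal/mol under the calculated value.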